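`COc1ccc(/[CH:3]=[S+:9]/[O-:2])cc1.FC(F)(F)[C:8]#[CH:5]>>COc1ccc([C@@H:3]2[S:9][O:2][C:8](C(F)(F)F)=[CH:5]2)cc1`

`CC(C)/[CH:3]=[S+:9]/[O-:2].FC(F)(F)[C:8]#[CH:5]>>CC(C)[C@H:3]1[S:9][O:2][C:8](C(F)(F)F)=[CH:5]1`

Each of the two reactions drawn here, read from left to right, is a 1,3-dipolar cycloaddition of a sulfine (a thiocarbonyl oxide) to an alkyne.

What stays the same in the 4-methoxyphenyl member and the isopropyl member is the alkyne and the set of reacting atoms. The alkyne is terminal: C5 carries a hydrogen, C8 carries the trifluoromethyl group, and a triple bond joins the two carbons. Each sulfine presents a chain of three atoms, C3, S9 and O2, with S9 formally positive, O2 formally negative and a double bond drawn between C3 and S9. C3 bears one hydrogen and one further group.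

In both reactions, two bonds form: C3-C5 and O2-C8. C3-S9 drops to a single bond, and C5-C8 drops from a triple bond to a double bond.

The one group that is changed is the further group on C3, an atom that gains a bond. In the 4-methoxyphenyl member, C3 is attached to a benzene ring with a methoxy group at the para position. In the isopropyl member, C3 is attached to the central carbon of an isopropyl group.

Each product is a neutral five-membered ring of three carbons, one sulfur and one oxygen, running C3, S9, O2, C8, C5 and closing back to C3. The ring double bond lies between C8 and C5, with the trifluoromethyl group on C8. C3 carries its hydrogen and the group that distinguishes the member.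

Either member's barrier starts from the separated molecules; a gap is called only where it is larger than 1.0 kcal/mol; all barriers here are electronic energies from one level, B3LYP-D3(BJ)/def2-SVP; one set of geometries, from the gas phase, serves both media.

The 4-methoxyphenyl member's barrier stands at 7.8 kcal/mol and the isopropyl member's at 9.2 kcal/mol in the gas phase; between the two lies a gap of 1.4 kcal/mol, the 4-methoxyphenyl member being the lower.

In a conductor-like polarizable continuum model of toluene the barrier is 8.9 kcal/mol for the 4-methoxyphenyl member and 9.9 kcal/mol for the isopropyl member; with 1.0 kcal/mol between the two, the barriers are too close to call.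

Set against the gas phase, the conductor-like model of toluene moves the 4-methoxyphenyl member's barrier by +1.1 kcal/mol and the isopropyl member's by +0.7 kcal/mol; the gap, the isopropyl member's barrier less the 4-methoxyphenyl member's, goes from +1.4 kcal/mol to +1.0 kcal/mol: a move of 0.4 kcal/mol.

Over 562 counted pairs, made of 457 reactions of this class, the same change of medium moves a barrier by 1.6 kcal/mol in the median and a pair's gap by 0.2 kcal/mol, sizes without sign; eight of ten gaps move by 0.5 kcal/mol or less; the order that is called in the gas phase, in 276 pairs, stands in the conductor-like model of toluene in 243, is turned round in none and is too close to call in 33; this pair is among those counted.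

Where a further pair of the class comes in, carry the gap over from the gas phase to the conductor-like model of toluene unchanged and allow 0.5 kcal/mol, which covers eight cases of ten; the barriers themselves move at least twice as far: 1.6 kcal/mol in the median against 0.2 kcal/mol; these numbers leave aside how near the continuum model comes to the truth.

Worked on this pair: a move of 0.4 kcal/mol, within the 0.5 kcal/mol that eight of ten keep; the order of the two is called in the gas phase and too close to call in the conductor-like model of toluene.

How often such an estimate holds was counted on some computed cases of the class; for further cases it may hold less often.

A basis as small as def2-SVP describes oxidised sulfur poorly. B3LYP-D3(BJ)/def2-SVP puts the gas-phase barriers too low: on the same geometries ωB97M-V/def2-TZVP gives 16.6 kcal/mol for the 4-methoxyphenyl member and 19.2 kcal/mol for the isopropyl member. In toluene, by the same solvent shifts as above, they become 17.7 kcal/mol for the 4-methoxyphenyl member and 19.9 kcal/mol for the isopropyl member, so there the 4-methoxyphenyl member has the lower barrier.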